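What happens, bond by bond, when the substrate meets the fluorobenzyl azide in `[CH:6]#[C:7]/C=C\C[C@H]1[C@H](C/C=C\C[C@@H](/C=C/C)O1)Cl.[N+:4](=[N:8]Cc1ccc(F)cc1)=[N-:1]>>[n:8]1([c:7]([cH:6][n:1][n:4]1)/C=C\C[C@@H]1O[C@@H](C/C=C\C[C@@H]1Cl)/C=C/C)Cc1ccc(F)cc1`?

Begin with what sits on the reacting atoms. C6 is the terminal alkyne carbon and carries one hydrogen. C7, its partner in the triple bond, carries the cis alkene chain of the substrate. On the azide, N8 carries the fluorobenzyl group, N4 is the central nitrogen, and N1 is the terminal nitrogen with no substituent. Two bonds form: C6-N1 and C7-N8.

In kind, the step is a cycloaddition of an azide to a terminal alkyne that gives the 1,5-triazole.

What would one expect from the structures? The forecaster was shown the drawings, the bonds that change, the method and the questions, and no number. The forecaster reasoned that the main cost would be bending the azide and the alkyne out of linearity, along with the loss of azide delocalisation. It expected the conjugated alkene next to C7 to help slightly. It expected contact between the alkenyl chain and the benzyl group on N8 to offset that help. The forecaster thought that some weak contacts between the partners would be lost at the ordered transition state. It concluded that these effects should largely cancel or tilt the barrier slightly upward.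

For the geometry, the forecaster reasoned that the terminal C6 could approach the small N1 closely, so C6-N1 should be the shorter bond. It expected contact between the two substituted centres to hold C7-N8 back. The source of the energies and coordinates is the neural network potential OrbMol v2. The potential mimics ωB97M-V/def2-TZVPD. Energies and geometries both include a correction from a small network taught on similar steps at the potential's target DFT level.

So how far apart are the reacting atoms at the transition state? C7-N8 at the saddle, 2.20 Å, is longer than C6-N1, 2.10 Å. The blind forecast of 2.02 Å for C6-N1 at the saddle point ended up 0.08 Å too short. On the C7-N8 side, the guess of 2.24 Å for C7-N8 came out 0.04 Å too long.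

Bond orders give a second view of the same structure. GFN2-xTB provided the Wiberg bond orders and the charges. The two new contacts show C6-N1 with a bond order of 0.30 at the transition state and C7-N8 with a bond order of 0.21. Within the alkyne and the azide, the calculation finds C6-C7 with a bond order of 2.52, N8-N4 with a bond order of 1.48 and N4-N1 with a bond order of 2.04.

Which partner gives up electrons? The substrate has given up electron density at the transition state, and the fluorobenzyl azide has taken up electron density at the saddle point.

The product, for comparison, has a C6-N1 distance of 1.36 Å in the path's last minimum and C7-N8 at 1.35 Å in the path's last minimum.

Now for the energies. Barriers count from the two partners' complex, in gas-phase electronic energy. How high is the climb? The calculation arrives at a barrier that comes to 22.1 kcal/mol. The blind forecast of 22.0 kcal/mol for the barrier proved 0.1 kcal/mol too low. For the step as a whole, the calculation shows a -72.2 kcal/mol reaction energy between the minima at either end. Only one starting conformer and arrangement of the partners was followed.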